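Student: Take this nitrone and this alkyne: which bonds change on the way to the ring, and how high is the climb?

Tutor: Let us begin at the reactant end, where every bond in the two partners stands as drawn. The reaction is `C=C/[CH:2]=[N+:6](/C)[O-:9].c1ccc(C[C:5]#[CH:3])nc1>>C=C[C@@H:2]1[N:6](C)[O:9][CH:3]=[C:5]1Cc1ccccn1`. The step drawn here, read from left to right, is a 1,3-dipolar cycloaddition of a nitrone to an alkyne. For what comes later, the charges are IAO charges and the bond orders are of Wiberg's kind, in the IAO basis.

Look at the left-hand partner, `C=C/[CH:2]=[N+:6](/C)[O-:9]`. C2 is double-bonded to N6. N6 carries the positive formal charge and a methyl group, and it is singly bonded to O9, which carries the negative formal charge. C2 also bears a vinyl group. The right-hand partner, `c1ccc(C[C:5]#[CH:3])nc1`, has its triple bond between C5 and C3. C3 is the terminal carbon and keeps its hydrogen. C5 bears a methylene group that leads to a six-membered ring with one ring nitrogen.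

Now read across to the drawn product, `C=C[C@H:2]1[C:5](Cc2ccccn2)=[CH:3][O:9][N:6]1C`. Two bonds form: C2-C5 and O9-C3. The atoms C2, N6, O9, C3 and C5 make a five-membered ring. C2-N6 drops to a single bond, and C5-C3 goes from a triple to a double bond. C2 is now bonded to hydrogen, the vinyl group, N6 and C5, and the two formal charges are gone.

So much for the two ends; now we walk the path between them. For the energies, the level is B3LYP-D3(BJ)/def2-SVP in the gas phase, the energies are given in electronic energy and a barrier is counted from the complex of the two partners, unless something else is named.

Keep your eye on C2 and C5, and on O9 and C3: at 24% of the stretch of the path in which the bonds change, the electronic energy at B3LYP-D3(BJ)/def2-SVP in the gas phase is 15.0 kcal/mol above the complex of the two partners, with C2-C5 at 2.43 Å (bond order 0.14), O9-C3 at 2.18 Å (0.20).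

Where does the transition state lie? The transition state lies at 43% of the stretch of the path in which the bonds change.

How high does it stand? The calculation gives a barrier that comes to 18.6 kcal/mol in electronic energy above the complex of the two partners at B3LYP-D3(BJ)/def2-SVP in the gas phase. Beside it stands a barrier that comes to 21.3 kcal/mol in electronic energy above the complex of the two partners at ωB97M-V/def2-TZVP//B3LYP-D3(BJ)/def2-SVP in the gas phase.

How far have the bond changes come at that saddle point? Judged by how far the bond changes have come at the transition state, 34% on average (under 40% early, over 60% late), the transition state is early; the per cent of the stretch says where it lies on the way, which is another measure.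

Do C2-C5 and O9-C3 change together or one after the other? Along the path O9-C3 and C2-C5 change together. The path has a single stage.

Turn once more to the pairs C2 and C5, O9 and C3: at 97% of the stretch of the path in which the bonds change, the electronic energy at B3LYP-D3(BJ)/def2-SVP in the gas phase is 24.4 kcal/mol below the complex of the two partners, with C2-C5 at 1.60 Å (bond order 0.91), O9-C3 at 1.45 Å (0.99).

The path goes on beyond the point at 97% of that stretch: the energy there is still 9.6 kcal/mol above the minimum at the product end of the path. For the whole step, the path has a reaction energy that comes to -34.0 kcal/mol in electronic energy between the minima at the two ends of the path at B3LYP-D3(BJ)/def2-SVP in the gas phase.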